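Which bonds have to be made and broken when these two molecules react, and what becomes of the barrier of that step?

Start from the two sides of the step as drawn: `O=c1o[cH:8][cH:1][cH:6][c:2]1C(F)(F)F.CC(=O)[C:4]#[CH:5]>>CC(=O)[C:4]1=[CH:5][C@:2]2(C(F)(F)F)C(=O)O[C@H:8]1[CH:1]=[CH:6]2`.

The step drawn here, read from left to right, is a Diels-Alder reaction of a 2-pyrone with an alkyne.

Two bonds have to be made: C2-C5, which joins the end of the alkyne bearing a hydrogen to the pyrone carbon bearing the trifluoromethyl group, and C8-C4, which joins the end of the alkyne bearing the acetyl group to the pyrone carbon bearing a hydrogen and the ring oxygen. No bond breaks outright. In the six-membered pyrone ring, C2-C6 drops to a single bond, C1-C8 drops to a single bond, and C6-C1, between them, rises to a double bond. C5-C4 is a triple bond in the alkyne and a double bond in the product. C2 is also bonded to the ring carbonyl carbon, and C1 and C6 each carry a hydrogen. The product is a bicycle with C2 and C8 as bridgeheads, joined by three bridges of two atoms each: C6 and C1, C5 and C4, and the carbonyl carbon with the ring oxygen. Both bridgeheads are stereocentres, and the drawing gives each a definite configuration.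

One level serves throughout, B3LYP-D3(BJ)/def2-SVP, and the energies are electronic; as its zero a barrier has the separated molecules; a solvent model enters by single points alone, on the geometries optimised in the gas phase.

In the gas phase this step's barrier is 13.3 kcal/mol; in a conductor-like polarizable continuum model of acetonitrile it is 16.7 kcal/mol: the change of medium shifts the barrier by +3.4 kcal/mol.

Looking at all 389 counted steps of this class, the shift of the barrier has +1.3 kcal/mol as its median and +0.4 kcal/mol to +2.2 kcal/mol as the span of eight in ten; this step, itself counted, lies above that span.

If a further step of this class is in question, add 1.3 kcal/mol to the value in the gas phase, and the result estimates that step's barrier in the conductor-like model of acetonitrile; the margin on that is 0.9 kcal/mol (so far does the span reach from its median); the margin tells how well the one medium's barrier can stand in for the other's, nothing on the continuum model's accuracy; at 0.9 kcal/mol the margin is over half of the median's 1.3 kcal/mol: the rule says which way the barrier shifts rather than how far.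

On the present step 13.3 kcal/mol plus 1.3 kcal/mol comes out at 14.6 kcal/mol; the calculation in the conductor-like model of acetonitrile gives 16.7 kcal/mol, a distance of 2.1 kcal/mol, outside the margin; the barrier in the gas phase, left as it is, lies 3.4 kcal/mol from the value computed in the conductor-like model of acetonitrile.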